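`CC(=O)[C:6]#[N+:3][O-:1].O=S(=O)(c1ccc(Cl)cc1)[C:4]#[N:8]`

Notes on this one. Bonds to make: C6-N8 and O1-C4. Bonds to break outright: none, as drawn. The reaction: `CC(=O)[C:6]#[N+:3][O-:1].O=S(=O)(c1ccc(Cl)cc1)[C:4]#[N:8]>>CC(=O)[c:6]1[n:3][o:1][c:4](S(=O)(=O)c2ccc(Cl)cc2)[n:8]1`

Left side first. In `CC(=O)[C:6]#[N+:3][O-:1]`, C6 is triply bonded to N3, N3 carries O1, and the formal charges sit on those two atoms: plus on N3, minus on O1. C6 also bears the acetyl group. In `[N:8]#[C:4]S(=O)(=O)c1ccc(Cl)cc1`, C4 is triply bonded to N8, and C4 is attached to the sulfur of the sulfonyl group, whose benzene ring has chlorine para to the sulfur.

Right side. `CC(=O)[c:6]1[n:3][o:1][c:4](S(=O)(=O)c2ccc(Cl)cc2)[n:8]1` has a five-membered ring running C6, N3, O1, C4, N8 and back to C6, and the formal charges are gone. The nitrile oxide brings three ring atoms (C6, N3, O1) and the nitrile brings two (C4, N8), so the count works out. C6 ends up bonded to both N3 and N8, and C4 to both O1 and N8. C6-N3 and N8-C4, drawn triple on the left, are ring bonds on the right. The acetyl group stays on C6 and the sulfonyl group stays on C4: no bond to either group forms or breaks as drawn.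

The step drawn here, read from left to right, is a 1,3-dipolar cycloaddition of a nitrile oxide to a nitrile.

Energies and bond orders come next, so the ground rules go here. The level is B3LYP-D3(BJ)/def2-SVP in the gas phase and the energies are given in electronic energy, unless something else is named; a barrier is counted from the complex of the two partners. The charges are IAO charges and the bond orders are of Wiberg's kind, in the IAO basis.

Along the path, the atoms to track are the pairs C6 with N8 and O1 with C4. 2% into the stretch of the path in which the bonds change, the electronic energy at B3LYP-D3(BJ)/def2-SVP in the gas phase stands at 8.4 kcal/mol above the complex of the two partners; C6-N8 is 2.40 Å long (bond order 0.07), O1-C4 is 2.50 Å long (0.07).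

Where does the transition state lie? The transition state lies at 33% of the stretch of the path in which the bonds change.

And how high is it? The climb comes out as a barrier of 13.9 kcal/mol in electronic energy above the complex of the two partners at B3LYP-D3(BJ)/def2-SVP in the gas phase. Beside it stands a barrier of 16.7 kcal/mol in electronic energy above the complex of the two partners at ωB97M-V/def2-TZVP//B3LYP-D3(BJ)/def2-SVP in the gas phase.

How far have the forming bonds come at that saddle point? The two forming bonds have made 22% of their change in bond order at the transition state, on average: by that measure (under 40% early, over 60% late) it is early; where it lies on the way, in per cent of the stretch, is another measure.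

Along the path the bonds change in one stage.

Back to C6-N8 and O1-C4, now on the other side of the transition state. 76% into the stretch of the path in which the bonds change, the electronic energy at B3LYP-D3(BJ)/def2-SVP in the gas phase stands at 14.3 kcal/mol below the complex of the two partners; C6-N8 is 1.51 Å long (bond order 1.01), O1-C4 is 1.77 Å long (0.71). At 76% of that stretch the path is not yet at its end: the energy there lies 32.3 kcal/mol above the minimum at the product end of the path. For the step as drawn, the calculation has a reaction energy in electronic energy between the minima at the two ends of the path at B3LYP-D3(BJ)/def2-SVP in the gas phase that comes to -46.6 kcal/mol.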